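Trust the drawing and nothing else yet. In `COC(=O)[c:3]1[cH:6][cH:4][cH:2]c(=O)o1` a ring of six atoms holds one oxygen with a carbonyl carbon beside it. C3 is bonded to that oxygen and carries the methyl ester group, so it has no hydrogen. C2 stands next to the carbonyl carbon and carries one hydrogen. Between them lie C4 and C6, each with its own hydrogen. In `C[C:8]#[C:9]OC` the triple bond joins C8, which bears a methyl group, to C9, which bears a methoxy group. The whole step as drawn is `COC(=O)[c:3]1oc(=O)[cH:2][cH:4][cH:6]1.CO[C:9]#[C:8]C>>COC(=O)[C@@:3]12OC(=O)[C@@H:2]([CH:4]=[CH:6]1)[C:8](C)=[C:9]2OC`. As drawn, from left to right, this step is a Diels-Alder reaction of a 2-pyrone with an alkyne.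

Now read the two sides against each other. Two bonds form, C2-C8 and C3-C9, and a new ring closes through C2, C4, C6, C3, C9 and C8. C2-C4 drops to a single bond, C6-C3 drops to a single bond, and C4-C6 rises to a double bond. C8-C9 is drawn triple on the left and double on the right. The ring oxygen and the carbonyl carbon stay in place as a bridge between C3 and C2. In the product C3 holds the ester group, the ring oxygen, C6 and C9, while C9 keeps its methoxy group and C8 its methyl group.

The drawing stops there: it gives no height and no distance. Terms come next, so that no number floats free. Unless something else is named, an energy here is an electronic energy at B3LYP-D3(BJ)/def2-SVP in the gas phase, and a barrier is counted from the complex of the two partners. Bond orders are Wiberg bond orders in the IAO basis and charges are IAO charges.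

The pairs to watch are C2 with C8 and C3 with C9. How far apart do they stand on the climb? At 25% of the stretch of the path in which the bonds change the electronic energy at B3LYP-D3(BJ)/def2-SVP in the gas phase is 26.0 kcal/mol above the complex of the two partners, with C2-C8 at 2.47 Å (bond order 0.14), C3-C9 at 2.34 Å (0.17).

Where does the transition state lie? The transition state lies at 39% of the stretch of the path in which the bonds change. And how far have the bond changes come there? Judged by how far the bond changes have come at the transition state, 32% on average (under 40% early, over 60% late), the transition state is early; the per cent of the stretch says where it lies on the way, which is another measure. How high does the transition state stand? The calculation gives a barrier of 28.4 kcal/mol in electronic energy above the complex of the two partners at B3LYP-D3(BJ)/def2-SVP in the gas phase. Beside it stands a barrier of 29.5 kcal/mol in electronic energy above the complex of the two partners at ωB97M-V/def2-TZVP//B3LYP-D3(BJ)/def2-SVP in the gas phase. Along the path the bonds change in one stage.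

Back to the same two pairs of atoms. What lengths do C2-C8 and C3-C9 show past the transition state? At 77% of the stretch of the path in which the bonds change the electronic energy at B3LYP-D3(BJ)/def2-SVP in the gas phase is 4.8 kcal/mol above the complex of the two partners, with C2-C8 at 1.94 Å (bond order 0.73), C3-C9 at 1.74 Å (0.81). The point at 77% of that stretch is not the path's end: its energy stands 33.1 kcal/mol above the minimum at the product end of the path. The step carries a reaction energy of -28.3 kcal/mol in electronic energy between the minima at the two ends of the path at B3LYP-D3(BJ)/def2-SVP in the gas phase. B3LYP-D3(BJ)/def2-SVP puts this step's reaction energy too high: on the same geometries ωB97M-V/def2-TZVP gives -35.3 kcal/mol.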